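What could be seen before any calculation, and what stayed hidden? The forecaster had the drawn structures, the list of bonds that change, and the question; it had no energy, no length and no bond order. The reaction is `N#CC[N:5]=[N+:1]=[N-:9].c1cncc([C:4]#[CH:6])c1>>N#CC[n:5]1[n:1][n:9][cH:6][c:4]1-c1cccnc1`. To fix the names, partner A is `N#CC[N:5]=[N+:1]=[N-:9]`, which bears N1, N5 and N9, and partner B is `[CH:6]#[C:4]c1cccnc1`, which bears C4 and C6. In partner A the nitrogen N5 carries the cyanomethyl arm, N1 stands in the middle of the chain and N9 is its free end. In partner B the carbon C4 carries the pyridyl ring and C6 carries a hydrogen. N5-C4 forms and N9-C6 forms, and the product `N#CCn1nncc1-c1cccnc1` holds a five-membered ring with the cyanomethyl arm and the pyridyl ring on neighbouring ring atoms.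

How did the reasoning run from there to a barrier? The forecaster reasoned that the cost would come from bending both partners out of linearity while the new bonds had formed only in small part. It thought that the cyanomethyl group would pull electron density away from the azide, and that the pyridyl ring would do the same to the alkyne. The forecaster judged the pairing mismatched for that reason, and it expected closeness of the two substituents in this orientation to add to the barrier.

And the lengths? The forecaster expected the terminal carbon to carry the larger orbital coefficient, and it thought that this and the closeness of the two substituents should leave the contact at C6 tighter than the one at C4. As for the place of the saddle point, the forecaster argued that the new bonds would still be long but that both partners would already be bent, so it guessed a central transition state.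

What has to be known to begin with is whether there is one saddle point at all. In the calculation the path runs in one stage, and the saddle point has a single imaginary frequency of 437i cm-1. The next question is geometry, taken bond by bond. The optimised structure has N5-C4 at 2.26 Å at the transition state. On this contact, the forecast of 2.32 Å for N5-C4 came out 0.06 Å too long, which counts as a hit. For the other contact the same structure shows N9-C6 at 2.11 Å. The forecast of 2.14 Å for N9-C6 came out 0.03 Å too long, which counts as a hit.

Lengths alone do not say how high the saddle point lies, and an energy needs its convention. From this point on, energies are given in electronic energy at B3LYP-D3(BJ)/def2-TZVP//B3LYP-D3(BJ)/def2-SVP in the gas phase, unless something else is named, and a barrier is counted from the separated molecules. At the level of the geometry itself the calculation finds an 11.8 kcal/mol barrier in electronic energy above the separated molecules at B3LYP-D3(BJ)/def2-SVP in the gas phase. How is that climb divided between the two molecules? It takes 19.6 kcal/mol of electronic energy to distort partner A into its transition-state shape at B3LYP-D3(BJ)/def2-SVP in the gas phase. It takes 7.4 kcal/mol of electronic energy to distort partner B into its transition-state shape at B3LYP-D3(BJ)/def2-SVP in the gas phase. Set against these stands an electronic interaction energy of -15.3 kcal/mol between the two distorted partners at the transition state at B3LYP-D3(BJ)/def2-SVP in the gas phase. With the refined energies on the same geometry the climb comes out as a 15.4 kcal/mol barrier in electronic energy above the separated molecules at B3LYP-D3(BJ)/def2-TZVP//B3LYP-D3(BJ)/def2-SVP in the gas phase. Concerning that height, the blind forecast of 22.0 kcal/mol for the barrier in electronic energy above the separated molecules at B3LYP-D3(BJ)/def2-TZVP//B3LYP-D3(BJ)/def2-SVP in the gas phase came out 6.6 kcal/mol too high.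

What lies on the other side of the saddle point? The ring closure comes with a -65.2 kcal/mol reaction energy in electronic energy between the separate, relaxed molecules of the two sides at B3LYP-D3(BJ)/def2-TZVP//B3LYP-D3(BJ)/def2-SVP in the gas phase.

One question is left: where along the path does the saddle point stand? A length cannot answer it without a measure of bonding, and that measure has to be named: by bond order is meant the Wiberg bond order in the IAO basis, by charge the IAO charge, at B3LYP-D3(BJ)/def2-SVP. The two new contacts show an N5-C4 bond order of 0.23 at the transition state and an N9-C6 bond order of 0.34. The multiple bonds of the two partners show an N1-N9 bond order of 2.13 and a C4-C6 bond order of 2.50. Counted as progress, N5-C4 stands at 19% of its change in bond order, and N9-C6 stands at 25% of its change in bond order. On average the two forming bonds stand at 22% of their change in bond order. As to the place of the saddle point, the blind forecast that the transition state would be central does not hold: the saddle point is early.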